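Which number is "the barrier" of this step, when one saddle point seems to carry so many?

Start with the drawing: `C[CH2:5][OH:9].CCC[N:6]=[C:8](C)C>>C[CH:5]=[O:9].CCC[NH:6][CH:8](C)C`. C5 carries a methyl group and H5, and its oxygen O9 carries H9. C8 carries two methyl groups, and N6, double-bonded to it, carries a propyl group. The H5-C5 and O9-H9 bonds break, and the H5-C8 and H9-N6 bonds form. C5-O9 rises to a double bond and C8-N6 drops to a single bond. The step drawn here, read from left to right, is an uncatalysed transfer of two hydrogens from an alcohol to an imine.

The forecaster reasoned that a cyclic double transfer with no metal or acid should be costly. It thought that both hydrogens would have to come partly loose at once. It reasoned that the two methyl groups would make C8 a poorer hydride acceptor. The propyl group on N6 should help the proton transfer a little and fail to make up for this. For the overall energy, the forecaster reasoned that the cost of oxidising the alcohol should roughly cancel the gain from saturating the imine. The forecaster expected the two sides to lie close in energy, with the product side marginally downhill.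

Now for the numbers: what follows is electronic energy at ωB97M-V/def2-TZVP on geometries from B3LYP-D3(BJ)/def2-SVP in the gas phase, with each barrier counted from the separated molecules, wherever nothing else is named. The first rung is a barrier of 27.5 kcal/mol at ωB97M-V/def2-TZVP//B3LYP-D3(BJ)/def2-SVP in the gas phase, in electronic energy, above the separated molecules. The blind forecast of 38.0 kcal/mol for the barrier in electronic energy above the separated molecules at ωB97M-V/def2-TZVP//B3LYP-D3(BJ)/def2-SVP in the gas phase proved 10.5 kcal/mol too high.

Next comes a barrier of 26.4 kcal/mol at ωB97M-V/def2-TZVP//B3LYP-D3(BJ)/def2-SVP in the gas phase, in electronic energy with zero-point energy, above the separated molecules. The enthalpy of activation is the energy of the saddle point minus that of the starting point, with zero-point and thermal energy counted in at constant pressure. Here the calculation has a barrier of 25.6 kcal/mol at ωB97M-V/def2-TZVP//B3LYP-D3(BJ)/def2-SVP in the gas phase, in enthalpy, above the separated molecules. Free energy brings a barrier of 39.5 kcal/mol at ωB97M-V/def2-TZVP//B3LYP-D3(BJ)/def2-SVP in the gas phase, in free energy (harmonic, 1 atm), above the separated molecules. Another treatment of the low modes yields a barrier of 39.6 kcal/mol at ωB97M-V/def2-TZVP//B3LYP-D3(BJ)/def2-SVP in the gas phase, in free energy (low modes after Grimme, 1 atm), above the separated molecules. The other standard state gives a barrier of 37.6 kcal/mol at ωB97M-V/def2-TZVP//B3LYP-D3(BJ)/def2-SVP in the gas phase, in free energy (harmonic, 1 M), above the separated molecules. With both changes in place, the saddle point stands at a barrier of 37.7 kcal/mol at ωB97M-V/def2-TZVP//B3LYP-D3(BJ)/def2-SVP in the gas phase, in free energy (low modes after Grimme, 1 M), above the separated molecules.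

All of these start from the separated molecules. The two partners also form a complex at the reactant end of the path, and that minimum is a starting point of its own. From there the calculation has a barrier of 37.2 kcal/mol at ωB97M-V/def2-TZVP//B3LYP-D3(BJ)/def2-SVP in the gas phase, in electronic energy, above the complex of the two partners. The same start yields a barrier of 33.4 kcal/mol at ωB97M-V/def2-TZVP//B3LYP-D3(BJ)/def2-SVP in the gas phase, in enthalpy, above the complex of the two partners. Free energy brings a barrier of 37.1 kcal/mol at ωB97M-V/def2-TZVP//B3LYP-D3(BJ)/def2-SVP in the gas phase, in free energy (harmonic, 1 M), above the complex of the two partners. Counted from the complex of the two partners the barrier in electronic energy at B3LYP-D3(BJ)/def2-SVP in the gas phase is 15.2 kcal/mol higher than counted from the separated molecules. The depth of the complex is no sharp number here: in a double-zeta basis close partners borrow each other's basis functions, and that lowers both the complex and the transition state by a few kcal/mol against the separated molecules.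

Where does the step lead? The path ends with a 1.6 kcal/mol reaction energy at ωB97M-V/def2-TZVP//B3LYP-D3(BJ)/def2-SVP in the gas phase, in electronic energy, between the minima at the two ends of the path. The smaller basis has a 3.5 kcal/mol reaction energy at B3LYP-D3(BJ)/def2-SVP in the gas phase, in electronic energy, between the minima at the two ends of the path. The free molecules show a -3.6 kcal/mol reaction energy at ωB97M-V/def2-TZVP//B3LYP-D3(BJ)/def2-SVP in the gas phase, in electronic energy, between the separate, relaxed molecules of the two sides. The blind forecast of -2.0 kcal/mol for the reaction energy in electronic energy between the separate, relaxed molecules of the two sides at ωB97M-V/def2-TZVP//B3LYP-D3(BJ)/def2-SVP in the gas phase proved 1.6 kcal/mol too high, which counts as a hit.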